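In the reactant `C[C:3](=[O:5])[C:6](O)(O)[C:4](C)=O` the central carbon C6 carries two hydroxyl groups and stands between two acetyl groups. One of these holds the carbonyl carbon C3 with its oxygen O5, the other the carbonyl carbon C4. In the product `C[C:3]([O:5][C:4](C)=O)=[C:6](O)O` the acetyl group of C4 sits on O5, and C6 keeps both hydroxyl groups. Read off the drawn structures, C4-O5 forms and C6-C4 breaks. C6-C3 rises to a double bond, and C3-O5 drops to a single bond. The atoms C3, O5, C4 and C6 are the ones involved, and at the transition state the reacting atoms form a ring of four atoms.

What would one anticipate from these structures alone? The forecaster reasoned that C4 should behave as an electrophile and that the lone pairs of O5 could add to it. It reasoned that the attack of O5 on C4 would come first, with the link from C6 to C4 still intact at that point. The forecaster thought that the carbon-carbon bond would lengthen only once C4 had taken on tetrahedral character. It reasoned that the two hydroxyl groups on C6 should support the emerging double bond to C3. From this the forecaster concluded that the path would run in two stages, addition and then fragmentation, through a single transition state. The forecaster judged that the reaction should be downhill and that this would argue against a late transition state. It expected the four-membered arrangement and the partial loss of a carbon-carbon bond to make the barrier costly, and it expected a central transition state.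

Following the path requires two conventions. For the energies, barriers are counted from the minimum at the reactant end of the path; unless something else is named they are given in electronic energy, in the gas phase, at B3LYP-D3(BJ)/def2-SVP. For the electronic descriptors, charges are IAO charges and bond orders are Wiberg bond orders in the IAO basis.

The point of greatest interest is the top of the profile, where both the new carbon-oxygen contact and the departing carbon-carbon link can be inspected: at 59% of the stretch of the path in which the bonds change the electronic energy at B3LYP-D3(BJ)/def2-SVP in the gas phase is 49.4 kcal/mol above the minimum at the reactant end of the path, with C4-O5 at 1.67 Å (bond order 0.59), C6-C4 at 2.01 Å (0.40). The climb comes out as a 49.4 kcal/mol barrier in electronic energy above the minimum at the reactant end of the path at B3LYP-D3(BJ)/def2-SVP in the gas phase. A single-point refinement on the same geometry yields a 52.8 kcal/mol barrier in electronic energy above the minimum at the reactant end of the path at ωB97M-V/def2-TZVP//B3LYP-D3(BJ)/def2-SVP in the gas phase. Regarding the height, the blind forecast of 38.0 kcal/mol for the barrier in electronic energy above the minimum at the reactant end of the path at B3LYP-D3(BJ)/def2-SVP in the gas phase was 11.4 kcal/mol too low.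

Where along the bond changes does this summit fall? The blind forecast that the transition state would be central holds: judged by how far the bond changes have come, the transition state is central.

The next thing to examine is the product end of the stretch, where the acetyl group has settled on O5 and the separation between C6 and C4 is what remains to look at. There, at 97% of the stretch of the path in which the bonds change the electronic energy at B3LYP-D3(BJ)/def2-SVP in the gas phase is 28.2 kcal/mol above the minimum at the reactant end of the path, with C4-O5 at 1.40 Å (bond order 0.96), C6-C4 at 2.43 Å (0.05). At this level, and as far as the path is followed here, the forecast that the reaction would be downhill does not hold.

Two questions about the manner of the change remain. As to the sequence of the two bonds, the blind forecast that C4-O5 would change before C6-C4 along the path stays open: the calculation does not settle it. On the number of stages: the forecast that the path would run in two stages does not hold: along the path the bonds change in one stage.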